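`COC[C:2]#[N+:7][S-:6].C[C:5](c1c(F)c(F)c(F)c(F)c1F)=[O:1]`

C2-C5 and S6-O1 are the two bonds to make, both between the partners in `COC[C:2]#[N+:7][S-:6].C[C:5](c1c(F)c(F)c(F)c(F)c1F)=[O:1]>>COC[C:2]1=[N:7][S:6][O:1][C@:5]1(C)c1c(F)c(F)c(F)c(F)c1F`. The step drawn here, read from left to right, is a 1,3-dipolar cycloaddition of a nitrile sulfide to a carbonyl group. This way round is one of two ways in which these two partners could add; calculation alone does not settle which way such partners take in an experiment.

Nothing on the drawing breaks outright, so the notes start with the two partners. In `COC[C:2]#[N+:7][S-:6]`, C2 is bonded to N7 and N7 to S6, with C2-N7 drawn as a triple bond, a formal plus on N7 and a formal minus on S6. C2 carries a methoxymethyl group, attached through its methylene carbon. S6 is terminal: its one bond goes to N7. The other partner, `C[C:5](=[O:1])c1c(F)c(F)c(F)c(F)c1F`, is a ketone. Its carbonyl carbon C5 bears a methyl group and a pentafluorophenyl ring, and its oxygen is O1.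

Now the product, `COC[C:2]1=[N:7][S:6][O:1][C@:5]1(C)c1c(F)c(F)c(F)c(F)c1F`. Joining C2 to C5 and S6 to O1 closes a five-membered ring of C2, N7, S6, O1 and C5. C5-O1 drops to a single bond. C2-N7 is a double bond here, and the drawing puts no formal charge on N7 or S6. C5 ends up with four different substituents: O1, C2, the methyl group and the pentafluorophenyl ring. That makes it a stereocentre, drawn as one configuration.

As its zero a barrier has the separated molecules; every barrier here is an electronic energy at B3LYP-D3(BJ)/def2-SVP; no structure was relaxed in a solvent model: each such model acts on the gas-phase geometries as they are. This step has a barrier of 11.5 kcal/mol in the gas phase and one of 16.0 kcal/mol in a conductor-like polarizable continuum model of acetonitrile, a shift of +4.5 kcal/mol with the change of medium. Looking at all 52 counted steps of this class, a median shift of +3.8 kcal/mol is found, and a span of +2.1 kcal/mol to +5.3 kcal/mol for eight of ten; this step, itself not counted, lies within that span; the remark given above for this step is of the kind for which most steps were kept out of such counts. For a further step that belongs to this class, to get the barrier in the conductor-like model of acetonitrile, add 3.8 kcal/mol to the one in the gas phase, plus or minus 1.7 kcal/mol, the span's greatest distance from the median; the margin is as wide as the shift scatters in the class and says nothing of a model's accuracy. On the present step 11.5 kcal/mol plus 3.8 kcal/mol comes out at 15.3 kcal/mol; the barrier computed in the conductor-like model of acetonitrile is 16.0 kcal/mol, a distance of 0.7 kcal/mol, inside the margin; the barrier in the gas phase, left as it is, lies 4.5 kcal/mol from the value computed in the conductor-like model of acetonitrile.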